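`C/[C:8]([N:7]=[N+:3]=[N-:4])=[N:2]\c1ccc(C(F)F)cc1`

As drawn, C8 carries a methyl group, and N2 carries a phenyl ring with a difluoromethyl group para to the nitrogen: `C/[C:8]([N:7]=[N+:3]=[N-:4])=[N:2]\c1ccc(C(F)F)cc1>>C[c:8]1[n:7][n:3][n:4][n:2]1-c1ccc(C(F)F)cc1`. As drawn, from left to right, this step is an azide-tetrazole ring closure. The reactant is a neutral open-chain azide whose one ring is the aryl ring. Besides the methyl group, C8 bears N2 through a double bond and N7 through a single bond. N7 is the inner nitrogen of the azide group, a chain of three nitrogens, N7, N3 and N4, joined by double bonds as drawn. The formal charges lie on that chain: plus on N3, the central atom, and minus on N4, the terminal atom. N2 and N4 stand at the two ends of a chain of five atoms, N2, C8, N7, N3 and N4, so a bond between them closes a ring. N2-N4 is the one bond that forms in this step, and no bond breaks. In a drawing with localised bonds, C8-N7 rises to a double bond, and N2-C8 and N7-N3 drop to single bonds. N3-N4 joins the two nitrogens that carry the formal charges in the reactant. None of the bonds to the methyl group, the aryl ring or the difluoromethyl group changes. The product is a neutral tetrazole, a five-membered ring of four nitrogens and one carbon: the new bond links N2 to N4, N2 now bears the aryl ring and two ring neighbours, and the formal charges are gone. Barriers from the reactant at its lowest located minimum, in electronic energy, in the gas phase, on geometries optimised at B3LYP-D3(BJ)/def2-SVP. 15.7 kcal/mol at B3LYP/def2-SVP, 14.9 kcal/mol at B3LYP-D3(BJ)/def2-SVP: this step's barrier moves by -0.8 kcal/mol between the two. The class's own record, 355 steps computed alike: a median move of -0.6 kcal/mol, eight of ten from -1.0 kcal/mol to -0.5 kcal/mol: this step lies inside that span. The barrier at B3LYP/def2-SVP with the class's median added came within 0.4 kcal/mol of the barrier at B3LYP-D3(BJ)/def2-SVP in eight of ten or more of these steps: allow for as much on a next step of the class. Held against this step: the sum, 15.1 kcal/mol, lies 0.2 kcal/mol from the barrier at B3LYP-D3(BJ)/def2-SVP, 14.9 kcal/mol: inside the allowance.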